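What barrier and what reaction energy does the step `c1csc([C:4]#[N+:8][O-:6])c1.CN(C)[C:9]#[C:5]C>>CN(C)[c:9]1[o:6][n:8][c:4](-c2cccs2)[c:5]1C` have at each of five levels of theory, when all five use one set of optimised structures?

Two bonds have to be made, C4-C5 and O6-C9, and none is drawn as breaking. In the first molecule, C4 carries the thiophene ring and is triple-bonded to N8, which has a formal positive charge and carries O6 with a formal negative charge. In the alkyne, C9 carries the dimethylamino group, C5 carries the methyl group, and a triple bond joins the two carbons. The new C4-C5 bond joins carbon to carbon, and the new O6-C9 bond joins oxygen to carbon. The product has a ring of five atoms, O6, N8, C4, C5 and C9, with the thiophene ring on C4, the methyl group on C5 and the dimethylamino group on C9. The triple bonds C4-N8 and C5-C9 of the drawing stand as ring bonds in that product.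

As drawn, from left to right, this step is a 1,3-dipolar cycloaddition of a nitrile oxide to an alkyne.

At the saddle point the reacting atoms form a ring of five atoms. That saddle point and the minima on both sides were optimised at B3LYP-D3(BJ)/def2-SVP in the gas phase, and each further level is a single point on those geometries. Here the level is B3LYP-D3(BJ)/def2-SVP in the gas phase, energies are told in electronic energy and a barrier is measured from the complex of the two partners, save where something else is named.

What does each further level do to the barrier? And what are the barriers and reaction energies themselves? The four further levels are taken one functional after another, with the pair that shares a functional and differs in basis set at the end.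

To begin, in electronic energy in the gas phase, the change from B3LYP-D3(BJ)/def2-SVP to M06-2X/6-31G(d)//B3LYP-D3(BJ)/def2-SVP raises the barrier, counted from the complex of the two partners, by 2.9 kcal/mol. Next, in electronic energy in the gas phase, the change from B3LYP-D3(BJ)/def2-SVP to ωB97M-V/def2-TZVP//B3LYP-D3(BJ)/def2-SVP raises the barrier, counted from the complex of the two partners, by 2.8 kcal/mol. Now the pair: in electronic energy in the gas phase, the change from B3LYP-D3(BJ)/def2-SVP to ωB97X-D/def2-SVP//B3LYP-D3(BJ)/def2-SVP raises the barrier, counted from the complex of the two partners, by 3.7 kcal/mol. For its other member, in electronic energy in the gas phase, the change from B3LYP-D3(BJ)/def2-SVP to ωB97X-D/def2-TZVP//B3LYP-D3(BJ)/def2-SVP raises the barrier, counted from the complex of the two partners, by 4.0 kcal/mol.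

The barriers themselves come in the same order of levels, with the geometry's own level at the head. Level by level, the barrier in electronic energy above the complex of the two partners in the gas phase, always with the saddle point and the minima on both sides as optimised at B3LYP-D3(BJ)/def2-SVP, comes to 14.8 kcal/mol at B3LYP-D3(BJ)/def2-SVP, 17.7 kcal/mol at M06-2X/6-31G(d), 17.6 kcal/mol at ωB97M-V/def2-TZVP, 18.5 kcal/mol at ωB97X-D/def2-SVP and 18.8 kcal/mol at ωB97X-D/def2-TZVP.

Now the reaction energies, again in the same order of levels.

The step opens this series with a reaction energy of -73.7 kcal/mol at B3LYP-D3(BJ)/def2-SVP in the gas phase, in electronic energy, between the minima at the two ends of the path. Next stands a reaction energy of -83.1 kcal/mol at M06-2X/6-31G(d)//B3LYP-D3(BJ)/def2-SVP in the gas phase, in electronic energy, between the minima at the two ends of the path, and then comes a reaction energy of -81.5 kcal/mol at ωB97M-V/def2-TZVP//B3LYP-D3(BJ)/def2-SVP in the gas phase, in electronic energy, between the minima at the two ends of the path. The pair that shares a functional has a reaction energy of -81.5 kcal/mol at ωB97X-D/def2-SVP//B3LYP-D3(BJ)/def2-SVP in the gas phase, in electronic energy, between the minima at the two ends of the path and a reaction energy of -77.9 kcal/mol at ωB97X-D/def2-TZVP//B3LYP-D3(BJ)/def2-SVP in the gas phase, in electronic energy, between the minima at the two ends of the path.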